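What sits on and next to the reacting atoms in `C/[N:7]=[N+:6](\C)[N-:4]C(=O)C(F)(F)F.C/[CH:1]=[CH:2]\C>>C[N:7]1[N:6](C)[N:4](C(=O)C(F)(F)F)[C@H:2](C)[C@@H:1]1C`? As drawn, from left to right, this step is a 1,3-dipolar cycloaddition of an azimine to an alkene.

On the azimine `C/[N:7]=[N+:6](\C)[N-:4]C(=O)C(F)(F)F`, three nitrogen atoms form a chain: N7, N6 and N4. N7 carries a methyl group and is double-bonded to N6. N6 carries another methyl group and the formal positive charge. N4 carries the formal negative charge and a trifluoroacetyl group, attached through its carbonyl carbon. The alkene `C/[CH:1]=[CH:2]\C` is drawn with its two methyl groups on the same side of the double bond between C1 and C2. Each of these two carbons bears one methyl group and one hydrogen.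

Which bonds change? Two bonds form, both between the azimine and the alkene. N7-C1 forms at one end of the nitrogen chain, and N4-C2 forms at the other. N7-N6 drops to a single bond. C1-C2 drops to a single bond.

And the central nitrogen of the chain? N6 takes on no new partner: it keeps its methyl group and its two nitrogen neighbours.

What shape does the step pass through? At the saddle point the reacting atoms form a ring of five atoms, and the arrangement is endo.

What is new in the product? `C[C@@H:2]1[C@H:1](C)[N:7](C)[N:6](C)[N:4]1C(=O)C(F)(F)F` holds a five-membered ring of three nitrogen atoms in a row and two carbon atoms, and no formal charge remains. C1 and C2 are now stereocentres, each bonded to a ring nitrogen.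

On geometries from B3LYP-D3(BJ)/def2-SVP throughout: electronic energies in the gas phase, with barriers from the separated molecules. Between B3LYP-D3(BJ)/def2-SVP and ωB97M-V/def2-TZVP this step's barrier moves by +7.6 kcal/mol: from 5.8 kcal/mol to 13.4 kcal/mol. Its class, 154 steps computed alike, has a median of +7.6 kcal/mol for that change, with eight of ten from +5.4 kcal/mol to +9.5 kcal/mol: this step lies inside that span. What to allow for on a next step of this class computed alike: 2.2 kcal/mol around the barrier at B3LYP-D3(BJ)/def2-SVP with the class's median added, as in eight of ten or more of these steps. For this step too the sum came within the allowance: 13.4 kcal/mol, 0.0 kcal/mol from its barrier at ωB97M-V/def2-TZVP.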